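`C1CC1[N+:5](=[CH2:2])[O-:7].COC[C:4]#[C:6]C`

Student: Can you walk me along this reaction, from the two starting molecules to the ring?

Tutor: Two bonds have to be made, C2-C4 and O7-C6, and none has to be broken outright, in the reaction `C1CC1[N+:5](=[CH2:2])[O-:7].COC[C:4]#[C:6]C>>COC[C:4]1=[C:6](C)[O:7][N:5](C2CC2)[CH2:2]1`. Take the left side atom by atom. In `[CH2:2]=[N+:5]([O-:7])C1CC1`, the methylene carbon C2 is doubly bonded to N5, and N5 carries the formal positive charge, the cyclopropyl ring and O7, which bears the formal negative charge. In `C[C:6]#[C:4]COC`, C4 and C6 are the two carbons of the triple bond: C4 carries the methoxymethyl group and C6 a methyl group. So C2 and O7 are the two ends of a three-atom chain through N5, and C4 and C6 are neighbours. Each end of that chain meets one carbon of the triple bond: C2 forms a new bond to C4, and O7 forms a new bond to C6. As drawn, C2-N5 drops to a single bond and C4-C6 drops to a double bond. The cyclopropyl ring stays on N5, the methoxymethyl group stays on C4, and C6 keeps its methyl group. The ring in `COC[C:4]1=[C:6](C)[O:7][N:5](C2CC2)[CH2:2]1` has five atoms: C4, C6, O7, N5 and C2.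

The step drawn here, read from left to right, is a 1,3-dipolar cycloaddition of a nitrone to an alkyne.

That much comes from the drawing alone. What the drawing leaves open needs the calculation. Unless the sentence names something else, read every energy as electronic energy at B3LYP-D3(BJ)/def2-SVP in the gas phase and every barrier as measured from the complex of the two partners. By bond order is meant the Wiberg bond order in the IAO basis.

Look at the pairs that have to join, C2 with C4 and O7 with C6: once 1% of the stretch of the path in which the bonds change lies behind, the electronic energy at B3LYP-D3(BJ)/def2-SVP in the gas phase has come to 7.1 kcal/mol above the complex of the two partners; C2-C4 measures 2.68 Å (bond order 0.05), O7-C6 measures 2.56 Å (0.05).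

Where on the path does the transition state lie? The transition state comes at 41% of the stretch of the path in which the bonds change. How high is that transition state? The calculation arrives at a barrier that comes to 16.6 kcal/mol above the complex of the two partners, in electronic energy at B3LYP-D3(BJ)/def2-SVP in the gas phase. Beside it stands a barrier that comes to 19.0 kcal/mol above the complex of the two partners, in electronic energy at ωB97M-V/def2-TZVP//B3LYP-D3(BJ)/def2-SVP in the gas phase. Is that transition state early or late? Early or late is judged here by the bond orders: on average the two forming bonds have come 32% of their way at the transition state (early under 40%, late over 60%), which makes it early; the place on the way, in per cent of the stretch, is a second measure. Along the path the bonds change in one stage.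

Return to the same pairs, C2 with C4 and O7 with C6: once 73% of the stretch of the path in which the bonds change lies behind, the electronic energy at B3LYP-D3(BJ)/def2-SVP in the gas phase has come to 2.3 kcal/mol below the complex of the two partners; C2-C4 measures 1.67 Å (bond order 0.85), O7-C6 measures 1.84 Å (0.67).

From the point at 73% of that stretch the energy has 36.9 kcal/mol yet to fall to the minimum at the product end of the path. Overall the step shows a reaction energy of -39.2 kcal/mol between the minima at the two ends of the path, in electronic energy at B3LYP-D3(BJ)/def2-SVP in the gas phase.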